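The forecaster had the drawn structures in front of it, along with the list of bonds that change, the level and the medium. It had no number from the calculation. That is how a synthetic chemist meets a reaction at a whiteboard too, with structures and a marker pen.

Partner A is `C[CH2:1][CH3:9]`, which bears C1, H1, H9 and C9, and partner B is `[H]/N=C(C)/[C:7](C)=[N:2]/[H]`, which bears N2 and C7. Read off the drawing, C1-H1 and C9-H9 break, while H1-C7 and H9-N2 form. H1 moves from C1 to C7, and H9 moves from C9 to N2. C1-C9 rises to a double bond and C7-N2 drops to a single bond. The second carbon-nitrogen double bond of partner B stays as drawn. The atoms C1, H1, C7, N2, H9 and C9 form a ring of six atoms at the transition state.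

The forecaster reasoned that partner A offered two strong, unpolarized carbon-hydrogen bonds to break. It thought partner B a weakly polarized receiver of hydrogen, with some help from its second imine group. The forecaster judged that building the new double bond would cost more than saturating one imine gave back, so the step should be slightly uphill. The forecaster reasoned its way from these points to a figure for the barrier. A step so close to level should have a transition state neither clearly early nor late, and the forecaster concluded that it would be central. C9-H9 should be stretched well beyond a normal carbon-hydrogen bond, with H9 roughly between C9 and N2. H1-C7 should be somewhat longer than the finished bond, since H1 would leave the more substituted carbon and would lag slightly.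

Now for the calculation. What follows is electronic energy at M06-2X/def2-TZVP on geometries from B3LYP-D3(BJ)/def2-SVP in the gas phase wherever nothing else is named, with each barrier counted from the complex of the two partners. Bending the molecules into shape is the opening entry in the energy account: the electronic distortion energy of partner A at B3LYP-D3(BJ)/def2-SVP in the gas phase, 63.4 kcal/mol, is larger than that of partner B, 12.8 kcal/mol. The 63.4 kcal/mol of electronic energy to distort partner A, the 12.8 kcal/mol of electronic energy to distort partner B and the electronic interaction energy of -33.3 kcal/mol between them add up to the barrier of 42.9 kcal/mol in electronic energy above the separated molecules at B3LYP-D3(BJ)/def2-SVP in the gas phase. The step has to clear a barrier in electronic energy above the complex of the two partners at M06-2X/def2-TZVP//B3LYP-D3(BJ)/def2-SVP in the gas phase that comes to 53.9 kcal/mol. The blind forecast of 48.0 kcal/mol for the barrier in electronic energy above the complex of the two partners at M06-2X/def2-TZVP//B3LYP-D3(BJ)/def2-SVP in the gas phase lies 5.9 kcal/mol under the calculated value. Next comes a reaction energy in electronic energy between the minima at the two ends of the path at M06-2X/def2-TZVP//B3LYP-D3(BJ)/def2-SVP in the gas phase that comes to 12.5 kcal/mol. At this level and between those minima, the step is further uphill than the forecaster expected.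

What does the top of the climb look like? The saddle point has a single imaginary frequency of 1201i cm-1, and the path runs in one stage. Take the new bond to C7 to begin with: the path ends with an H1-C7 distance of 1.12 Å at the product end of the path, and the saddle point has an H1-C7 distance of 1.46 Å at the transition state. The forecast of 1.42 Å for H1-C7 is 0.04 Å shorter than the calculated value and counts as a hit. Over at the other hydrogen, the path opens with a C9-H9 distance of 1.10 Å at the reactant end of the path, and the saddle point has a C9-H9 distance of 1.56 Å at the transition state. The forecast of 1.38 Å for C9-H9 is 0.18 Å shorter than the calculated value. The two remaining bonds to hydrogen stand at a C1-H1 distance of 1.29 Å and an H9-N2 distance of 1.16 Å.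

Now the orbitals of the two partners. Partner A has the HOMO of partner A at -8.9 eV at B3LYP-D3(BJ)/def2-SVP and the LUMO of partner A at 1.6 eV at B3LYP-D3(BJ)/def2-SVP. Partner B has the HOMO of partner B at -7.0 eV at B3LYP-D3(BJ)/def2-SVP and the LUMO of partner B at -1.3 eV at B3LYP-D3(BJ)/def2-SVP. Across the pair, the gap from the HOMO of partner B to the LUMO of partner A at B3LYP-D3(BJ)/def2-SVP, 8.5 eV, is larger than the gap from the HOMO of partner A to the LUMO of partner B at B3LYP-D3(BJ)/def2-SVP, 7.5 eV.

Charge and bond order come next, and by bond order is meant the Wiberg bond order in the IAO basis, by charge the IAO charge, at B3LYP-D3(BJ)/def2-SVP. Between the molecules, partner A has given up 0.17 e of charge at the transition state, and partner B has taken up 0.17 e of charge at the transition state. On the travelling atoms, the path opens with H9 with a charge of 0.13 e at the reactant end of the path, and the saddle point has H9 with a charge of 0.20 e at the transition state. For the other hydrogen, the same two points give H1 with a charge of 0.11 e at the reactant end of the path and H1 with a charge of 0.11 e at the transition state.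

How far has each bond come? On the central carbon's side, C1-H1 has made 42% of its change in bond order, and H1-C7 has made 40% of its change in bond order. On the side of the end carbon, C9-H9 has made 70% of its change in bond order, and H9-N2 has made 69% of its change in bond order. The two bonds between heavy atoms stand at a C1-C9 bond order of 1.33 and a C7-N2 bond order of 1.28. On average the four forming and breaking bonds stand at 55% of their change in bond order. On the overall look of the structure, the blind forecast that the transition state would be central holds: the saddle point is central.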